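Let us begin with what the board shows: `CCOC(=O)C[C:3]#[CH:9].C1CO[BH:5]O1>>CCOC(=O)C[C:3](=[CH2:9])[B:5]1OCCO1`. C9 is the end carbon of the triple bond and carries one hydrogen. C3 is the inner carbon of that triple bond, and its neighbour is a methylene group. That methylene group links C3 to the ester group, so the ester carbon stands two bonds from C3. The ester ends in an ethyl group. The second molecule is a ring of five atoms: one boron, two oxygens and two carbons. Its boron is B5, with both ring oxygens as neighbours and one hydrogen, H5.

Reading across the arrow, two bonds form, C3-B5 and C9-H5, and one breaks, B5-H5. So H5 goes from B5 to C9. C3-C9 is drawn triple on the left and double on the right. On the right, C3 carries the boron ring, the methylene group and the double bond to C9, and C9 carries two hydrogens. The ring and the ester group are drawn alike on both sides. The step drawn here, read from left to right, is a hydroboration of an alkyne by a free monomeric borane, boron and hydrogen adding to one side over four centres.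

We want numbers now, so two conventions go on the board. Unless something else is named, an energy here is an electronic energy at B3LYP-D3(BJ)/def2-SVP in the gas phase and a barrier is counted from the complex of the two partners. By bond order is meant the Wiberg bond order in the IAO basis, by charge the IAO charge.

We keep our eyes on C3, B5, C9 and H5, and in the calculation the point at 26% of the stretch of the path in which the bonds change has an electronic energy at B3LYP-D3(BJ)/def2-SVP in the gas phase of 26.6 kcal/mol above the complex of the two partners, with 2.12 Å for C3-B5 (bond order 0.24), 2.13 Å for C9-H5 (0.01), 1.21 Å for B5-H5 (0.88).

How high is the pass that this path has to cross? The calculation finds a 37.4 kcal/mol barrier in electronic energy above the complex of the two partners at B3LYP-D3(BJ)/def2-SVP in the gas phase, and alongside it stands a 39.0 kcal/mol barrier in electronic energy above the complex of the two partners at ωB97M-V/def2-TZVP//B3LYP-D3(BJ)/def2-SVP in the gas phase. The path has a single stage.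

Where does the transition state lie? 54% of the stretch of the path in which the bonds change lies before the transition state. And how far have the three bonds changed there? The three forming and breaking bonds have made 37% of their change in bond order at the transition state, on average: by that measure (under 40% early, over 60% late) it is early; where it lies on the way, in per cent of the stretch, is another measure.

Now H5 is the atom to watch, with its bonds to B5 and C9, and along the computed path the point at 98% of the stretch of the path in which the bonds change has an electronic energy at B3LYP-D3(BJ)/def2-SVP in the gas phase of 3.8 kcal/mol below the complex of the two partners, with 1.50 Å for C3-B5 (bond order 0.90), 1.11 Å for C9-H5 (0.90), 1.98 Å for B5-H5 (0.04). The path goes on beyond the point at 98% of that stretch: the energy there is still 41.5 kcal/mol above the minimum at the product end of the path. The calculation arrives at a reaction energy that comes to -45.3 kcal/mol in electronic energy between the minima at the two ends of the path at B3LYP-D3(BJ)/def2-SVP in the gas phase.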